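`CC(C)(C)O[C:4]1=[C:5](C#N)[C:2](=[O:3])[C:7](=[O:9])[O:8]1`

The reactant is a five-membered ring of O8, C4, C5, C2 and C7. The tert-butoxy group sits on C4 and the cyano group on C5, while C2 and C7 each carry an oxygen outside the ring, O3 and O9. C7 stands between the ring oxygen O8 and C2, so its carbonyl group is bonded to the ring on both sides. The step is drawn as `CC(C)(C)O[C:4]1=[C:5](C#N)[C:2](=[O:3])[C:7](=[O:9])[O:8]1>>CC(C)(C)O[C:4]([C:5](C#N)=[C:2]=[O:3])=[O:8].[C-:7]#[O+:9]`. The step drawn here, read from left to right, is a loss of carbon monoxide from a furan-2,3-dione to an alpha-oxoketene. Reading the two sides against each other, O8-C7 and C7-C2 break, and C7 leaves with O9 as carbon monoxide. In the remaining chain C2-C5 rises to a double bond, C5-C4 drops to a single bond and O8-C4 rises to a double bond.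

The forecaster judged the ring to be electron-poor. The forecaster reasoned that the two bonds at C7 were weak and polarized. It thought that charge in the transition state could spread over the conjugated chain. The forecaster expected the cyano group on C5 to stabilise the developing ketene and the tert-butoxy oxygen to donate through C4. The forecaster inferred a figure for the barrier from these features. For the reaction energy, the forecaster reasoned that two single bonds of the ring were traded for the strong triple bond of carbon monoxide and a new cumulated double bond. It expected an ester conjugated with the ketene and the cyano group, so the reaction should be downhill in electronic energy.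

The setting, unless another is named: electronic energy, ωB97M-V/def2-TZVP//B3LYP-D3(BJ)/def2-SVP, the gas phase, with a barrier measured from the reactant at its lowest located minimum. The calculation finds a barrier of 18.7 kcal/mol above the reactant at its lowest located minimum, in electronic energy at ωB97M-V/def2-TZVP//B3LYP-D3(BJ)/def2-SVP in the gas phase. On the height of this saddle point, the blind forecast of 28.0 kcal/mol for the barrier in electronic energy above the reactant at its lowest located minimum at ωB97M-V/def2-TZVP//B3LYP-D3(BJ)/def2-SVP in the gas phase turned out 9.3 kcal/mol too high.

The bare electronic energy is the first rung of a ladder of energies, and each further rung describes the same saddle point. Next comes a barrier of 16.3 kcal/mol above the reactant at its lowest located minimum, in electronic energy with zero-point energy at ωB97M-V/def2-TZVP//B3LYP-D3(BJ)/def2-SVP in the gas phase, and going from electronic energy to electronic energy with zero-point energy at B3LYP-D3(BJ)/def2-SVP in the gas phase lowers the barrier, counted from the reactant at its lowest located minimum, by 2.4 kcal/mol. The following rung gives a barrier of 16.9 kcal/mol above the reactant at its lowest located minimum, in enthalpy at ωB97M-V/def2-TZVP//B3LYP-D3(BJ)/def2-SVP in the gas phase, and going from electronic energy to enthalpy at B3LYP-D3(BJ)/def2-SVP in the gas phase lowers the barrier, counted from the reactant at its lowest located minimum, by 1.8 kcal/mol. The harmonic treatment then gives a barrier of 15.4 kcal/mol above the reactant at its lowest located minimum, in free energy (harmonic, 1 atm) at ωB97M-V/def2-TZVP//B3LYP-D3(BJ)/def2-SVP in the gas phase, and going from electronic energy to free energy (harmonic, 1 atm) at B3LYP-D3(BJ)/def2-SVP in the gas phase lowers the barrier, counted from the reactant at its lowest located minimum, by 3.3 kcal/mol. The treatment of low modes enters with a barrier of 15.6 kcal/mol above the reactant at its lowest located minimum, in free energy (low modes after Grimme, 1 atm) at ωB97M-V/def2-TZVP//B3LYP-D3(BJ)/def2-SVP in the gas phase, and going from electronic energy to free energy (low modes after Grimme, 1 atm) at B3LYP-D3(BJ)/def2-SVP in the gas phase lowers the barrier, counted from the reactant at its lowest located minimum, by 3.1 kcal/mol. The standard state is the reference pressure or concentration to which the free energy of each species is referred, and for a dissolved species that reference is a fixed molar concentration. On the molar scale the harmonic treatment gives a barrier of 15.4 kcal/mol above the reactant at its lowest located minimum, in free energy (harmonic, 1 M) at ωB97M-V/def2-TZVP//B3LYP-D3(BJ)/def2-SVP in the gas phase. Beside it stands a barrier of 15.6 kcal/mol above the reactant at its lowest located minimum, in free energy (low modes after Grimme, 1 M) at ωB97M-V/def2-TZVP//B3LYP-D3(BJ)/def2-SVP in the gas phase.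

The method can be varied while the structures stay fixed, and on the geometries optimised at B3LYP-D3(BJ)/def2-SVP, the saddle point's and those of the minima on both sides, the barrier in electronic energy above the reactant at its lowest located minimum in the gas phase comes to 20.2 kcal/mol at B3LYP-D3(BJ)/def2-SVP, 19.3 kcal/mol at B3LYP/6-31G(d), 17.2 kcal/mol at B3LYP-D3(BJ)/def2-TZVP, 21.3 kcal/mol at ωB97X-D/def2-TZVP and 18.7 kcal/mol at ωB97M-V/def2-TZVP. With B3LYP-D3(BJ)/def2-SVP as the reference, B3LYP/6-31G(d)//B3LYP-D3(BJ)/def2-SVP moves the barrier, counted from the reactant at its lowest located minimum, by no more than 0.9 kcal/mol, in electronic energy in the gas phase: the two values count as about the same. With B3LYP-D3(BJ)/def2-SVP as the reference, B3LYP-D3(BJ)/def2-TZVP//B3LYP-D3(BJ)/def2-SVP gives a barrier, counted from the reactant at its lowest located minimum, that is 3.0 kcal/mol lower, in electronic energy in the gas phase.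

The step leads on to its products. The path ends with a 4.2 kcal/mol reaction energy between the minima at the two ends of the path, in electronic energy at ωB97M-V/def2-TZVP//B3LYP-D3(BJ)/def2-SVP in the gas phase. The geometry's own method gives an 11.5 kcal/mol reaction energy between the minima at the two ends of the path, in electronic energy at B3LYP-D3(BJ)/def2-SVP in the gas phase. The separated products show a 6.7 kcal/mol reaction energy between the separate, relaxed molecules of the two sides, in electronic energy at ωB97M-V/def2-TZVP//B3LYP-D3(BJ)/def2-SVP in the gas phase. The blind forecast of -10.0 kcal/mol for the reaction energy in electronic energy between the separate, relaxed molecules of the two sides at ωB97M-V/def2-TZVP//B3LYP-D3(BJ)/def2-SVP in the gas phase turned out 16.7 kcal/mol too low.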